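Let us put the step on the board and read it slowly: `COC(=O)[C:2](S(C)(=O)=O)=[N+:9]=[N-:6].[CH:8]#[CH:5]>>COC(=O)[C@:2]1(S(C)(=O)=O)[N:9]=[N:6][CH:5]=[CH:8]1`. C2 carries two groups, the methyl ester group and the methylsulfonyl group, and from C2 the chain runs on through N9 to the terminal N6. On the other partner, C8 and C5 each carry one hydrogen and no other group. Comparing the two sides, we see that C2-C8 forms and N6-C5 forms. C2-N9 drops to a single bond, and C5-C8 drops from a triple to a double bond. The product as drawn holds a ring of five atoms. The step drawn here, read from left to right, is a 1,3-dipolar cycloaddition of a diazo compound to an alkyne.

So we have one saddle point to talk about, and we have some questions to put to it. How high is it? What happens to that height when we change the kind of energy? What happens when we keep the geometries and change the level, and what happens when we change the medium?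

For a start, unless the sentence names something else, read every energy as electronic energy at ωB97M-V/def2-TZVP on geometries from B3LYP-D3(BJ)/def2-SVP in the gas phase and every barrier as measured from the separated molecules. On that footing the calculation gives a 21.1 kcal/mol barrier at ωB97M-V/def2-TZVP//B3LYP-D3(BJ)/def2-SVP in the gas phase, in electronic energy, above the separated molecules.

Now we walk through the kinds of energy, starting from that bare electronic value. Zero-point energy comes in with a 22.0 kcal/mol barrier at ωB97M-V/def2-TZVP//B3LYP-D3(BJ)/def2-SVP in the gas phase, in electronic energy with zero-point energy, above the separated molecules. The enthalpy of activation is the enthalpy of the saddle point minus that of the separated molecules, each with its vibrational and thermal terms on top of the electronic energy. For this step we write down a 21.1 kcal/mol barrier at ωB97M-V/def2-TZVP//B3LYP-D3(BJ)/def2-SVP in the gas phase, in enthalpy, above the separated molecules. Free energy brings a 32.2 kcal/mol barrier at ωB97M-V/def2-TZVP//B3LYP-D3(BJ)/def2-SVP in the gas phase, in free energy (harmonic, 1 atm), above the separated molecules. The treatment of the low modes is the next choice, and with it we have a 32.5 kcal/mol barrier at ωB97M-V/def2-TZVP//B3LYP-D3(BJ)/def2-SVP in the gas phase, in free energy (low modes after Grimme, 1 atm), above the separated molecules. The standard state is the last choice on this line, and the calculation reports a 30.6 kcal/mol barrier at ωB97M-V/def2-TZVP//B3LYP-D3(BJ)/def2-SVP in the gas phase, in free energy (low modes after Grimme, 1 M), above the separated molecules. With the harmonic treatment on that standard state we write a 30.3 kcal/mol barrier at ωB97M-V/def2-TZVP//B3LYP-D3(BJ)/def2-SVP in the gas phase, in free energy (harmonic, 1 M), above the separated molecules.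

Next we keep the structures as they are and change only the level. The barrier in electronic energy above the separated molecules in the gas phase, always with the saddle point and the minima on both sides as optimised at B3LYP-D3(BJ)/def2-SVP, comes to 15.5 kcal/mol at B3LYP-D3(BJ)/def2-SVP, 14.0 kcal/mol at B3LYP-D3(BJ)/6-31G(d), 20.1 kcal/mol at M06-2X/6-311+G(d,p), 22.8 kcal/mol at M06-2X/def2-TZVP and 21.1 kcal/mol at ωB97M-V/def2-TZVP. Taking each level against the one that made the geometries, from B3LYP-D3(BJ)/def2-SVP to B3LYP-D3(BJ)/6-31G(d)//B3LYP-D3(BJ)/def2-SVP the barrier, counted from the separated molecules, falls by 1.5 kcal/mol; both barriers are in electronic energy in the gas phase. Next on the board, from B3LYP-D3(BJ)/def2-SVP to M06-2X/6-311+G(d,p)//B3LYP-D3(BJ)/def2-SVP the barrier, counted from the separated molecules, rises by 4.6 kcal/mol; both barriers are in electronic energy in the gas phase. And for the third level, from B3LYP-D3(BJ)/def2-SVP to M06-2X/def2-TZVP//B3LYP-D3(BJ)/def2-SVP the barrier, counted from the separated molecules, rises by 7.3 kcal/mol; both barriers are in electronic energy in the gas phase.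

The continuum models come last. For the first of them, at B3LYP-D3(BJ)/def2-SVP, in electronic energy, a conductor-like polarizable continuum model of toluene in place of the gas phase raises the barrier, counted from the separated molecules, by 1.3 kcal/mol. Beside that, at B3LYP-D3(BJ)/def2-SVP, in electronic energy, the SMD (solvation model based on density) continuum model of toluene in place of the gas phase moves the barrier, counted from the separated molecules, by 0.1 kcal/mol: the two values count as about the same. Then, at B3LYP-D3(BJ)/def2-SVP, in electronic energy, a conductor-like polarizable continuum model of acetonitrile in place of the gas phase raises the barrier, counted from the separated molecules, by 2.4 kcal/mol. And finally, at B3LYP-D3(BJ)/def2-SVP, in electronic energy, the SMD (solvation model based on density) continuum model of acetonitrile in place of the gas phase moves the barrier, counted from the separated molecules, by 0.6 kcal/mol: the two values count as about the same.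

Where does the step lead, once the ring has closed? The geometry level has a reaction energy of -41.4 kcal/mol at B3LYP-D3(BJ)/def2-SVP in the gas phase, in electronic energy, between the minima at the two ends of the path. Our reference calculation has a reaction energy of -40.2 kcal/mol at ωB97M-V/def2-TZVP//B3LYP-D3(BJ)/def2-SVP in the gas phase, in electronic energy, between the minima at the two ends of the path.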